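`C[N:2]=[CH2:8].[H]/N=[C:6](/C)[NH2:1]`

Begin with the ring of four reacting atoms at the saddle point, C8, N1, C6 and N2, and find them in the reaction as drawn: `C[N:2]=[CH2:8].[H]/N=[C:6](/C)[NH2:1]>>[H]/N=[C:6](/C)[N:2](C)[CH2:8][NH2:1]`. Two carbon-nitrogen bonds form, a carbon-nitrogen bond breaks and a carbon-nitrogen double bond becomes a single bond: this pattern the step shares with the other members of its class, steps that start from two molecules, all from a public data set, all recomputed at one level. Of a structure only the changing bonds, and which of them have an atom in common, decide on membership; 10 non-hydrogen atoms is the largest member's size.

What are the two molecules? One is an imine: N2 carries a methyl group and is doubly bonded to C8, a methylene end with two hydrogens. The other is an amidine: C6 carries a methyl group, the amino nitrogen N1 with its two hydrogens, and a further nitrogen, doubly bonded to C6, that bears one hydrogen. Which bonds change between these labelled atoms? On the amidine, C6-N1 breaks. Between the two molecules, C8-N1 forms and N2-C6 forms. Inside the imine, C8-N2 drops to a single bond. What is new in the product? N2 now bears three carbons: C6, C8 and its methyl carbon. C6 bears N2 where N1 stood, and C8 bears N1 as an amino group with its two hydrogens.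

In this class two molecules meet at the saddle point; its barriers here are measured from the separated molecules, at B3LYP-D3(BJ)/def2-SVP, gas phase, on that level's own geometries and harmonic frequencies. No vibration is ever at rest; what all of them keep at absolute zero is the zero-point energy, and its change enters the barrier. For this step the calculation gives 48.1 kcal/mol in electronic energy and 49.6 kcal/mol with zero-point energy: its correction is +1.5 kcal/mol. In the 102 steps counted for this class the median correction is +1.2 kcal/mol, four in five from +0.1 kcal/mol to +1.9 kcal/mol; this step's correction lies inside that range. An estimate for a further step of the class: its electronic barrier and 1.2 kcal/mol on top, give or take 1.1 kcal/mol; at least four counted steps in five bear that out. Tried on this step: 48.1 kcal/mol and 1.2 kcal/mol add up to 49.3 kcal/mol; the calculation gives 49.6 kcal/mol: 0.3 kcal/mol off, inside the margin.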